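As drawn, the allyl partner `CO[B:9](OC)[CH2:5][CH:3]=[CH2:4]` carries boron B9 on the methylene carbon C5, and B9 bears two methoxy groups besides. C5 is joined to C3, and C3 is doubly bonded to the terminal methylene carbon C4. The second partner, `FC(F)(F)[CH:7]=[O:1]`, is an aldehyde whose carbonyl carbon C7 bears one hydrogen and a trifluoromethyl group and is doubly bonded to O1. In the product `CO[B:9](OC)[O:1][C@@H:7](C(F)(F)F)[CH2:4][CH:3]=[CH2:5]` the oxygen O1 sits on boron, C7 is bound to C4, and the double bond stands between C3 and C5. Reading one side against the other, C4-C7 forms, B9-O1 forms and C5-B9 breaks. C3-C5 rises to a double bond, C4-C3 drops to a single bond, and O1-C7 drops to a single bond. The atoms B9, C5, C3, C4, C7 and O1 close a ring of six at the transition state, in the chair shape.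

What would one expect from these structures alone? The forecaster reasoned that the changes are coupled through the ring, so that the path should run in a single stage through one transition state. The forecaster argued that the trifluoromethyl group makes C7 a strong electrophile, and it reasoned that such an aldehyde would pull the transition state toward the reactant side. The forecaster thought that the strong release of energy would point the same way. It reasoned that the two new bonds would form ahead of the loss of the bond from carbon to boron, so that C4-C7 should change before C5-B9. The forecaster expected a barrier beneath that of an ordinary aldehyde, and it thought the fluorinated carbonyl group to be the reason.

Two conventions are needed for what the calculation found. For the energies, the level is B3LYP-D3(BJ)/def2-SVP in the gas phase and the energies are given in electronic energy, unless something else is named; a barrier is counted from the complex of the two partners. For the bonds, by bond order is meant the Wiberg bond order in the IAO basis, by charge the IAO charge.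

The path can now be walked from the reactant end, with attention to the distance of O1 from B9 and of C4 from C7. In the calculation, at 2% of the stretch of the path in which the bonds change the electronic energy at B3LYP-D3(BJ)/def2-SVP in the gas phase is 3.0 kcal/mol above the complex of the two partners, with C4-C7 at 2.79 Å (bond order 0.06), B9-O1 at 2.23 Å (0.14), C5-B9 at 1.61 Å (0.91). The place to look at next is the product end, where the same three bonds can be read again: at 99% of that stretch the energy is -31.1 kcal/mol, with C4-C7 at 1.56 Å (bond order 0.95), B9-O1 at 1.39 Å (1.03), C5-B9 at 2.43 Å (0.10).

How many stages lie between these two points? The blind forecast that the path would run in one stage holds: the path runs in one stage. Where on the stretch does the top of the profile stand? The computed answer is that the transition state lies at 37% of the stretch of the path in which the bonds change. The blind forecast that the transition state would be early holds: judged by how far the bond changes have come, the transition state is early. One statement on the bonds at that point is available: at the transition state, B9-O1 is further along than C5-B9. On the sequence of the carbon-carbon bond and the carbon-boron bond, the blind forecast that C4-C7 would change before C5-B9 along the path stays open: the calculation does not settle it.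

There remains the height of the climb. The optimised path has a 7.7 kcal/mol barrier in electronic energy above the complex of the two partners at B3LYP-D3(BJ)/def2-SVP in the gas phase. Single-point energies on the same geometries yield a 10.6 kcal/mol barrier in electronic energy above the complex of the two partners at ωB97M-V/def2-TZVP//B3LYP-D3(BJ)/def2-SVP in the gas phase. As to the number put forward from the structures, the blind forecast of 12.0 kcal/mol for the barrier in electronic energy above the complex of the two partners at B3LYP-D3(BJ)/def2-SVP in the gas phase came out 4.3 kcal/mol too high.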